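Take a look at today's step, and read it slowly: `[c:3]1(cnn(-c2ccc(C(C)C)cc2)c(c1Oc1ccc(OC(F)(F)F)cc1)=O)[Cl:8].c1(F)cc[c:2](cc1)[O-:1]>>c1c(Oc2[c:3](cnn(c2=O)-c2ccc(cc2)C(C)C)[O:1][c:2]2ccc(F)cc2)ccc(OC(F)(F)F)c1.[Cl-:8]`.

What would you think on seeing those structures? The forecaster thought of the ring carbonyl as the main activator. Addition at C3 should push negative charge onto the neighbouring carbon with its aryloxy group and from there onto the carbonyl oxygen. The forecaster reasoned that the ring nitrogens and the aryl substituents would add an inductive pull.

What should hold the attack back? The forecaster argued that the neighbouring aryloxy group would donate electrons into the carbon that must accept charge. It judged the phenoxide to be a stabilised nucleophile of only moderate strength, and it thought the fluorine would hardly change this. In the gas phase the bare anion should be reactive, and the forecaster reasoned that contacts between the bound partners would raise the barrier.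

Chloride should be a good leaving group. The forecaster concluded that any addition intermediate would be shallow or absent. So what would the saddle point look like? The forecaster expected a single transition state with both bonds partial. It expected the incoming carbon-oxygen bond to be substantially formed. It reasoned that the carbon-chlorine bond would be stretched, since the chlorine should begin to leave as charge builds on the ring and on the chlorine. From all this the forecaster inferred a figure for the barrier and one length for each changing bond.

Before any figure, read the drawing once more. In the reactants Cl8 is bonded to C3, and O1 is the phenoxide oxygen. In the products O1 is bonded to C3, and Cl8 stands alone as chloride. As drawn, C3-O1 forms and C3-Cl8 breaks.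

As drawn, the step is an attack by an anion at a halogen-bearing aromatic carbon.

Both geometries and energies rest on OrbMol v2, which is a neural network potential.

Keep one convention in mind: barriers count from the two partners' complex, in gas-phase electronic energy.

How high is the climb? The computation finds a barrier of 5.7 kcal/mol. The blind forecast of 13.0 kcal/mol for the barrier lies 7.3 kcal/mol over the calculated value. For the step as a whole, you have a -27.7 kcal/mol reaction energy between the two end minima, the products lying together as one complex. Only one starting conformer and arrangement of the partners was followed.

Now look at the bonds themselves. Charges and Wiberg bond orders come from GFN2-xTB. At the transition state you find C3-O1 with a bond order of 0.42 at the saddle, beside C3-Cl8 with a bond order of 0.94. The phenoxide oxygen's other bond appears as C2-O1 with a bond order of 1.19.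

What about the lengths? For the incoming bond, the product has C3-O1 measuring 1.36 Å at the product end, and the saddle point shows C3-O1 at 1.84 Å in the transition structure. The forecast of 1.85 Å for C3-O1 is 0.01 Å longer than the calculated value.

And the leaving chlorine? The reactant has a C3-Cl8 distance of 1.71 Å in the path's first minimum, and the saddle point shows a C3-Cl8 length of 1.76 Å in the transition state. The guess of 2.00 Å for C3-Cl8 is 0.24 Å longer than the calculated value. The potential mimics ωB97M-V/def2-TZVPD. A shift fitted to DFT on like steps lowered the energy of the saddle point by three tenths of a kcal/mol.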